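I start with what is drawn. The first partner is `[CH2-:9]/[N+:2](C)=[CH:1]/C#N`. N2 carries the positive charge and a methyl group. On one side of N2 sits C1, which bears a hydrogen and a cyano group. On the other side sits C9, a bare methylene end with the formal negative charge. The second partner is `C[C:6]#[C:3]Br`. Its triple bond joins C6, which carries a methyl group, and C3, which carries the bromine.

What has to happen? C1-C6 forms. C9-C3 forms. That gives `C[C:6]1=[C:3](Br)[CH2:9][N:2](C)[C@H:1]1C#N`, a five-membered ring with one nitrogen. In the drawing, C6-C3 drops to a double bond, and N2-C1 drops to a single bond.

Now the height of the climb, from the structures alone. The forecaster reasoned that the cyano group on C1 spreads the negative charge and steadies the ylide, and it reasoned that this would make the barrier higher than for a bare ylide. The forecaster judged that methyl and bromine polarize the alkyne only weakly. A steadied ylide meeting such an alkyne should, to the forecaster, give a middling climb that can still be passed. For the reaction energy, the forecaster argued that two new sigma bonds are bought with one pi bond of the alkyne and the delocalized system of the ylide. It reasoned that the vanishing charge separation would add drive, and it thought that the lost cyano conjugation at C1 would take a part of that back.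

I need a convention before any number: barriers are counted from the separated molecules; unless something else is named they are given in electronic energy, in the gas phase, at ωB97M-V/def2-TZVP//B3LYP-D3(BJ)/def2-SVP. On that footing the saddle point stands for a 2.4 kcal/mol barrier in electronic energy above the separated molecules at ωB97M-V/def2-TZVP//B3LYP-D3(BJ)/def2-SVP in the gas phase. About the height, the blind forecast of 16.0 kcal/mol for the barrier in electronic energy above the separated molecules at ωB97M-V/def2-TZVP//B3LYP-D3(BJ)/def2-SVP in the gas phase was 13.6 kcal/mol too high. The product side I settle at once, with a reaction energy in electronic energy between the separate, relaxed molecules of the two sides at ωB97M-V/def2-TZVP//B3LYP-D3(BJ)/def2-SVP in the gas phase that comes to -83.6 kcal/mol. The blind forecast of -58.0 kcal/mol for the reaction energy in electronic energy between the separate, relaxed molecules of the two sides at ωB97M-V/def2-TZVP//B3LYP-D3(BJ)/def2-SVP in the gas phase was 25.6 kcal/mol too high.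

Same saddle point, other kinds of energy. I go one kind at a time. With the vibrations at rest included, I get a 3.6 kcal/mol barrier in electronic energy with zero-point energy above the separated molecules at ωB97M-V/def2-TZVP//B3LYP-D3(BJ)/def2-SVP in the gas phase. The enthalpy of activation is the difference in heat content between the transition state and the starting point, thermal terms included. Here it is a 3.3 kcal/mol barrier in enthalpy above the separated molecules at ωB97M-V/def2-TZVP//B3LYP-D3(BJ)/def2-SVP in the gas phase. Then free energy, with a 15.0 kcal/mol barrier in free energy (harmonic, 1 atm) above the separated molecules at ωB97M-V/def2-TZVP//B3LYP-D3(BJ)/def2-SVP in the gas phase. I change the treatment of the low modes and find a 15.6 kcal/mol barrier in free energy (low modes after Grimme, 1 atm) above the separated molecules at ωB97M-V/def2-TZVP//B3LYP-D3(BJ)/def2-SVP in the gas phase. I change the standard state as well and find a 13.7 kcal/mol barrier in free energy (low modes after Grimme, 1 M) above the separated molecules at ωB97M-V/def2-TZVP//B3LYP-D3(BJ)/def2-SVP in the gas phase.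

One more choice remains: from where do I count? Counting from the complex of the two partners, I have an 8.5 kcal/mol barrier in electronic energy above the complex of the two partners at ωB97M-V/def2-TZVP//B3LYP-D3(BJ)/def2-SVP in the gas phase. The free-energy counterpart is an 11.1 kcal/mol barrier in free energy (harmonic, 1 atm) above the complex of the two partners at ωB97M-V/def2-TZVP//B3LYP-D3(BJ)/def2-SVP in the gas phase.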